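The bonds to be made and broken can be read from the drawn reaction, `[CH3:6][OH:1].C[C:8](c1c(F)c(F)c(F)c(F)c1F)=[O:7]>>[CH2:6]=[O:1].C[C@H:8](c1c(F)c(F)c(F)c(F)c1F)[OH:7]`: H6-C8 and H1-O7 form, H6-C6 and O1-H1 break. As drawn, from left to right, this step is an uncatalysed transfer of two hydrogens from an alcohol to a carbonyl group. The alcohol is methanol, `[CH3:6][OH:1]`: its carbon C6 carries three hydrogens, one of them named H6, and its hydroxyl oxygen O1 carries H1. The carbonyl partner, `C[C:8](=[O:7])c1c(F)c(F)c(F)c(F)c1F`, is a ketone. Its carbonyl carbon C8 bears a methyl group and a benzene ring whose five remaining ring positions each carry a fluorine, and its oxygen O7 is double-bonded to C8 and carries no hydrogen. The two hydrogens in play sit on neighbouring atoms of the alcohol, C6 and O1, and they end on the two atoms of one carbonyl group, C8 and O7. H6 passes from carbon to carbon: H6-C6 breaks and H6-C8 forms. H1 passes from oxygen to oxygen: O1-H1 breaks and H1-O7 forms. C6-O1 rises to a double bond, and C8-O7 drops to a single bond. No bond between heavy atoms of the two molecules is drawn on either side, no formal charge stands on any species, and the carbon-fluorine bonds, the ring and the methyl group are absent from the bonds that change. The new molecules are formaldehyde, `[CH2:6]=[O:1]`, in which C6 bears two hydrogens and a double bond to O1, and the secondary alcohol `C[C@@H:8]([OH:7])c1c(F)c(F)c(F)c(F)c1F`, in which C8 bears the former H6 and a hydroxyl group and is drawn with a defined configuration. Both barriers are electronic energies in the gas phase, counted from the separated molecules, on geometries from B3LYP-D3(BJ)/def2-SVP. +8.7 kcal/mol: by so much this step's barrier moves from B3LYP-D3(BJ)/def2-SVP, 23.5 kcal/mol, to ωB97M-V/def2-TZVP, 32.2 kcal/mol. Eight of ten of the 92 steps of its class computed alike show a move between +8.6 kcal/mol and +9.9 kcal/mol, with a median of +9.1 kcal/mol: this step lies inside that span. The barrier at B3LYP-D3(BJ)/def2-SVP with the class's median added came within 0.8 kcal/mol of the barrier at ωB97M-V/def2-TZVP in eight of ten or more of these steps: allow for as much on a next step of the class. On this step itself 23.5 kcal/mol with the median added gives 32.6 kcal/mol, 0.4 kcal/mol from the 32.2 kcal/mol at ωB97M-V/def2-TZVP: within that allowance; with nothing added the two barriers lie 8.7 kcal/mol apart; this step is one of the 92 steps counted.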